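`COc1ccc([CH:3]=[N+:5]=[N-:9])cc1.C[C:6]#[C:4]Br`

The forecaster thought of C3 as the nucleophilic end of the diazo unit. I start from that thought and from the drawn atoms.

The step drawn here, read from left to right, is a 1,3-dipolar cycloaddition of a diazo compound to an alkyne.

Partner A is `COc1ccc([CH:3]=[N+:5]=[N-:9])cc1`, which bears C3, N5 and N9, and partner B is `C[C:6]#[C:4]Br`, which bears C4 and C6.

I read the structures before anything else. Partner A has an aromatic ring with a methoxy group para to the diazo carbon. C3 carries that ring and one hydrogen, and it is joined to N5, which is joined to N9. Partner B is a short alkyne. C4 carries the bromine and C6 carries the methyl group. C3-C4 forms and N9-C6 forms, so a ring of five atoms closes: C3, N5, N9, C6 and C4. C3-N5 drops to a single bond. C4-C6 drops to a double bond. In the drawn product the bromine stays on C4 and the methyl group stays on C6. C3 ends up with four different neighbours. That is all the drawing gives me, and I commit to it.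

Now the forecaster's reasoning. It reasoned that the inductively withdrawing bromine would make C4 the more electrophilic alkyne carbon. The forecaster argued that the para-methoxyphenyl group should make C3 more nucleophilic and lower the barrier. It judged that the alkyne would be unactivated apart from the halogen. It thought the methyl group on C6 would work against activation by donating electron density. The forecaster assumed that an alkyne with two substituents would add some cost of its own. The forecaster inferred a single figure for the barrier from that balance.

The bonds came next in its reasoning. It reasoned that C3-C4 should be considerably more advanced than N9-C6 at the transition state, since the nucleophilic C3 would attack the halogenated C4. The forecaster inferred one length for each bond from that picture. It reasoned that two new bonds and a conjugated ring should make the step substantially exothermic. It concluded that the transition state should be early on the path.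

That is everything from the forecaster. I go to the calculation now, and I begin at the saddle point. It carries a single imaginary frequency of 424i cm-1. The path runs in one stage.

I take C3-C4 now. The optimised structure has C3-C4 measuring 2.28 Å at the transition state. The forecast of 2.22 Å for C3-C4 came out 0.06 Å too short, which counts as a hit.

N9-C6 is my next question. The saddle point holds N9-C6 measuring 2.36 Å. The forecast of 2.62 Å for N9-C6 came out 0.26 Å too long.

For scale I go to the other end. The product has C3-C4 measuring 1.50 Å at the product end of the path and N9-C6 measuring 1.44 Å.

Lengths alone are not enough for me, so I turn to bond orders. The bond orders are of Wiberg's kind, in the IAO basis and the charges are IAO charges, at B3LYP-D3(BJ)/def2-SVP. How far have the two new bonds come? The saddle point has C3-C4 with a bond order of 0.27 at the transition state and N9-C6 with a bond order of 0.22. The bond order of C3-C4 at the transition state, 0.27, and that of N9-C6, 0.22, are about the same. The three bonds already present stand beside them: the saddle point also has C3-N5 with a bond order of 1.28 at the transition state, C4-C6 with a bond order of 2.51 and N5-N9 with a bond order of 2.29.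

I convert that into progress. C3-C4 stands at 27% of its change in bond order. N9-C6 stands at 21% of its change in bond order. The two forming bonds have made 24% of their change in bond order on average. The pair shows a synchronicity of 0.87 at the transition state.

Where on the path does the saddle point stand? The blind forecast that the transition state would be early holds: the transition state is early.

Charge is my next concern. Partner A has given up 0.14 e of charge at the transition state, and partner B has taken up 0.14 e of charge at the transition state.

Then the frontier orbitals of the two molecules. Partner A has the HOMO of partner A at -5.2 eV at B3LYP-D3(BJ)/def2-SVP and the LUMO of partner A at -1.5 eV at B3LYP-D3(BJ)/def2-SVP. Partner B has the HOMO of partner B at -6.9 eV at B3LYP-D3(BJ)/def2-SVP and the LUMO of partner B at 0.3 eV at B3LYP-D3(BJ)/def2-SVP. The gap from the HOMO of partner A to the LUMO of partner B at B3LYP-D3(BJ)/def2-SVP, 5.5 eV, and the gap from the HOMO of partner B to the LUMO of partner A at B3LYP-D3(BJ)/def2-SVP, 5.4 eV, are about the same.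

I need energies now. Energies are given in enthalpy at ωB97M-V/def2-TZVP//B3LYP-D3(BJ)/def2-SVP in the gas phase, unless something else is named, and a barrier is counted from the complex of the two partners.

I want the whole step in one number. The step as a whole comes with a reaction energy in enthalpy between the minima at the two ends of the path at ωB97M-V/def2-TZVP//B3LYP-D3(BJ)/def2-SVP in the gas phase that comes to -53.3 kcal/mol.

What does reaching the saddle point cost each partner? The electronic distortion energy of partner A at B3LYP-D3(BJ)/def2-SVP in the gas phase, 14.7 kcal/mol, is larger than that of partner B, 11.5 kcal/mol.

One question remains, and it is the height of the climb from the complex.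

On the geometries optimised at B3LYP-D3(BJ)/def2-SVP, the saddle point's and those of the minima on both sides, the barrier in enthalpy above the complex of the two partners in the gas phase comes to 16.8 kcal/mol at B3LYP-D3(BJ)/def2-SVP, 16.5 kcal/mol at B3LYP/6-31G(d), 17.4 kcal/mol at B3LYP-D3(BJ)/def2-TZVP, 16.7 kcal/mol at PBE0-D3(BJ)/def2-TZVP and 18.6 kcal/mol at ωB97M-V/def2-TZVP. The blind forecast of 16.0 kcal/mol for the barrier in enthalpy above the complex of the two partners at ωB97M-V/def2-TZVP//B3LYP-D3(BJ)/def2-SVP in the gas phase came out 2.6 kcal/mol too low.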